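"How high is the barrier of this step, if one saddle point can carry several numbers?" Good question, so let us take it slowly.

Start from the drawing: `O=[C:2]=[CH2:7].CC(C)(C)OC[CH:3]=[O:1]>>CC(C)(C)OC[C@H:3]1[CH2:7][C:2](=O)[O:1]1`. On the ketene side, C7 is a bare methylene end, double-bonded to C2, and C2 carries the other oxygen. On the aldehyde side, C3 bears O1, one hydrogen and a methylene group, and that methylene holds the tert-butyl ether oxygen. Two bonds form: C7-C3 and C2-O1. C7-C2 drops to a single bond, and so does C3-O1. The step drawn here, read from left to right, is a [2+2] cycloaddition of a ketene with a carbonyl compound to a beta-lactone.

Now reason from the structures, as a forecaster did. The forecaster reasoned that the ether oxygen would make O1 a weaker donor toward C2 and C3 a better acceptor for C7. It thought these effects would roughly cancel and leave an ordinary aliphatic aldehyde. The forecaster judged that the unsubstituted ketene would bring no hindrance at C7 and no extra help for its enolate-like fragment. It expected a charge-separated transition state to get no solvent help. For the whole step, the forecaster reasoned that two pi bonds would give way to two sigma bonds. It expected the high-energy ketene to end as a clearly more stable lactone. It also expected the four-membered ring to take a large bite out of that gain.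

For everything below, energies are given in electronic energy at ωB97M-V/def2-TZVP//B3LYP-D3(BJ)/def2-SVP in the gas phase, unless something else is named, and a barrier is counted from the separated molecules. The calculation places the saddle point at a barrier in electronic energy above the separated molecules at ωB97M-V/def2-TZVP//B3LYP-D3(BJ)/def2-SVP in the gas phase that comes to 26.1 kcal/mol. The blind forecast of 24.0 kcal/mol for the barrier in electronic energy above the separated molecules at ωB97M-V/def2-TZVP//B3LYP-D3(BJ)/def2-SVP in the gas phase came out 2.1 kcal/mol too low.

Other kinds of energy come next. Zero-point energy brings a barrier in electronic energy with zero-point energy above the separated molecules at ωB97M-V/def2-TZVP//B3LYP-D3(BJ)/def2-SVP in the gas phase that comes to 28.7 kcal/mol. Enthalpy gives a barrier in enthalpy above the separated molecules at ωB97M-V/def2-TZVP//B3LYP-D3(BJ)/def2-SVP in the gas phase that comes to 27.7 kcal/mol.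

The free energy of activation is the free energy of the saddle point minus that of the starting state. The harmonic treatment yields a barrier in free energy (harmonic, 1 atm) above the separated molecules at ωB97M-V/def2-TZVP//B3LYP-D3(BJ)/def2-SVP in the gas phase that comes to 39.9 kcal/mol. Treating the low modes after Grimme gives a barrier in free energy (low modes after Grimme, 1 atm) above the separated molecules at ωB97M-V/def2-TZVP//B3LYP-D3(BJ)/def2-SVP in the gas phase that comes to 40.7 kcal/mol. A change of standard state brings a barrier in free energy (harmonic, 1 M) above the separated molecules at ωB97M-V/def2-TZVP//B3LYP-D3(BJ)/def2-SVP in the gas phase that comes to 38.0 kcal/mol and a barrier in free energy (low modes after Grimme, 1 M) above the separated molecules at ωB97M-V/def2-TZVP//B3LYP-D3(BJ)/def2-SVP in the gas phase that comes to 38.8 kcal/mol.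

Where does the count begin? Counted from the complex of the two partners the barrier in electronic energy at B3LYP-D3(BJ)/def2-SVP in the gas phase is 6.3 kcal/mol higher than counted from the separated molecules. Keep basis-set superposition in mind: with a double-zeta basis, partners that sit close use each other's basis functions, so the complex and the saddle point both come out a few kcal/mol too low relative to the separated molecules.

Now run through the list once more. The electronic count stands at a barrier in electronic energy above the complex of the two partners at ωB97M-V/def2-TZVP//B3LYP-D3(BJ)/def2-SVP in the gas phase that comes to 30.5 kcal/mol. The same zero carries a barrier in electronic energy with zero-point energy above the complex of the two partners at ωB97M-V/def2-TZVP//B3LYP-D3(BJ)/def2-SVP in the gas phase that comes to 32.0 kcal/mol and a barrier in enthalpy above the complex of the two partners at ωB97M-V/def2-TZVP//B3LYP-D3(BJ)/def2-SVP in the gas phase that comes to 30.6 kcal/mol. Free energy from there shows a barrier in free energy (harmonic, 1 atm) above the complex of the two partners at ωB97M-V/def2-TZVP//B3LYP-D3(BJ)/def2-SVP in the gas phase that comes to 34.3 kcal/mol and a barrier in free energy (low modes after Grimme, 1 atm) above the complex of the two partners at ωB97M-V/def2-TZVP//B3LYP-D3(BJ)/def2-SVP in the gas phase that comes to 33.7 kcal/mol. The other standard state shows a barrier in free energy (harmonic, 1 M) above the complex of the two partners at ωB97M-V/def2-TZVP//B3LYP-D3(BJ)/def2-SVP in the gas phase that comes to 34.3 kcal/mol and a barrier in free energy (low modes after Grimme, 1 M) above the complex of the two partners at ωB97M-V/def2-TZVP//B3LYP-D3(BJ)/def2-SVP in the gas phase that comes to 33.7 kcal/mol.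

That leaves the place where the step leads. The path closes with a reaction energy in electronic energy between the minima at the two ends of the path at ωB97M-V/def2-TZVP//B3LYP-D3(BJ)/def2-SVP in the gas phase that comes to -28.0 kcal/mol. The same ends show a reaction energy in electronic energy between the minima at the two ends of the path at B3LYP-D3(BJ)/def2-SVP in the gas phase that comes to -26.2 kcal/mol. The two sides have a reaction energy in electronic energy between the separate, relaxed molecules of the two sides at ωB97M-V/def2-TZVP//B3LYP-D3(BJ)/def2-SVP in the gas phase that comes to -33.2 kcal/mol. The blind forecast of -25.0 kcal/mol for the reaction energy in electronic energy between the separate, relaxed molecules of the two sides at ωB97M-V/def2-TZVP//B3LYP-D3(BJ)/def2-SVP in the gas phase came out 8.2 kcal/mol too high.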